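`CCC[C:7]#[N+:5][CH-:8][C:3]1=[C:10]([CH3:2])CCC1>>CCC/[CH:7]=[N:5]/[CH:8]=[C:3]1/CCC[C:10]1=[CH2:2]`

`Fc1cc(F)cc([C:7]#[N+:5][CH-:8][C:3]2=[C:10]([CH3:2])CCC2)c1>>Fc1cc(F)cc(/[CH:7]=[N:5]/[CH:8]=[C:3]2/CCC[C:10]2=[CH2:2])c1`

The pair shown is made of two reactions of a single class: each time, from left to right as drawn, a [1,6] shift of hydrogen from a methyl group, cis to the dipole on the far carbon of the vinyl group, to the nitrile carbon of a C-vinyl nitrile ylide, giving a 2-azatriene.

The single change between the two reactions is the group on C7: the propyl member carries a propyl group there, joined through its methylene end, and the 3,5-difluorophenyl member carries a 3,5-difluorophenyl group, joined through a ring carbon. On the left-hand side of each reaction stands a nitrile ylide. C7 is triply bonded to N5, which bears the formal positive charge; C8, joined to N5, bears the formal negative charge and one hydrogen atom. C8 is attached to C3, an alkene carbon of a cyclopentene ring. The other alkene carbon, C10, carries the methyl carbon C2, and H2 is one of the three hydrogen atoms of that methyl group. On the right-hand side stands an azatriene with no formal charges. In both reactions the H2-C7 bond forms and the H2-C2 bond breaks. C2-C10 rises to a double bond, C3-C8 rises to a double bond, and C10-C3 drops to a single bond. The triple bond of the left-hand side appears as a double bond on the right-hand side. The changed group sits directly on C7, an atom whose bonds change, on both sides of the reaction. C2 stands at the other end of the chain C7, N5, C8, C3, C10, C2, five bonds from C7.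

The structures of reactants and products were optimised once, at B3LYP-D3(BJ)/def2-SVP, and both levels use them; both reaction energies are defined alike: the difference between the reactant and the product, each at its lowest located minimum, with the left-hand side subtracted; neither the kind of energy nor the medium changes: each number is an electronic reaction energy in the gas phase; which member has the lower, that is the more negative, reaction energy is said only for differences above 1.0 kcal/mol.

Taken at M06-2X/def2-TZVP, the reaction energy is -22.2 kcal/mol in the propyl member's case and -24.2 kcal/mol in the 3,5-difluorophenyl member's; the two differ by 2.0 kcal/mol, with the 3,5-difluorophenyl member the lower.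

The propyl member has a reaction energy of -23.8 kcal/mol at ωB97M-V/def2-TZVP, the 3,5-difluorophenyl member one of -25.3 kcal/mol: a difference of 1.5 kcal/mol, and the 3,5-difluorophenyl member lies lower.

The 3,5-difluorophenyl member's reaction energy less the propyl member's equals the energy of an exchange on paper, in which the 3,5-difluorophenyl member's reaction runs forwards and the propyl member's backwards.

The step from M06-2X/def2-TZVP to ωB97M-V/def2-TZVP changes the reaction energy of the propyl member by -1.6 kcal/mol and that of the 3,5-difluorophenyl member by -1.1 kcal/mol; the difference reads -2.0 kcal/mol at M06-2X/def2-TZVP and -1.5 kcal/mol at ωB97M-V/def2-TZVP and so changes by 0.5 kcal/mol.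

For this class the count runs over 123 pairs, which draw on 113 reactions: signs aside, the median is 1.0 kcal/mol for a reaction energy's shift and 0.4 kcal/mol for a difference's change, and 0.6 kcal/mol bounds the change in eight pairs out of ten; for the 85 pairs that can be ranked at M06-2X/def2-TZVP, the ranking at ωB97M-V/def2-TZVP is the same in 70, reversed in none and too close to call in 15; the pairs counted for the class include this pair.

Given a further pair from this class, the difference at M06-2X/def2-TZVP serves as the estimate at ωB97M-V/def2-TZVP, to within 0.6 kcal/mol eight times out of ten; the ranking is kept in 70 of 85 ranked pairs; one reaction energy alone shifts by 1.0 kcal/mol in the median, at least double the 0.4 kcal/mol of a difference; agreement between the two settings is counted; the accuracy of either level is a separate matter.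

For this pair the rule is off by 0.5 kcal/mol, a miss within the 0.6 kcal/mol that covers eight pairs in ten; the ranking is the same both times: the 3,5-difluorophenyl member lies lower at M06-2X/def2-TZVP and at ωB97M-V/def2-TZVP.

How often such an estimate holds was counted on some computed cases of the class; for further cases it may hold less often.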